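The question is where the step `c1ccc([C:1]#[N+:7][S-:9])cc1.NC(=O)[CH:6]=[CH2:4]>>NC(=O)[C@H:6]1[C:1](c2ccccc2)=[N:7][S:9][CH2:4]1` has its transition state and how high its barrier stands.

The answer starts from the two partners as drawn. In `c1ccc([C:1]#[N+:7][S-:9])cc1`, C1 carries the phenyl ring and is joined by a triple bond to N7, which bears the positive charge. N7 is in turn bonded to S9, which bears the negative charge and has no other bond. In `NC(=O)[CH:6]=[CH2:4]`, C6 carries the primary amide group and one hydrogen, while its double-bond partner C4 is a methylene end with two hydrogens.

As drawn, from left to right, this step is a 1,3-dipolar cycloaddition of a nitrile sulfide to an alkene.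

Comparing the two sides of the drawing gives the bonds that change. Two bonds form: C1-C6 joins the phenyl-bearing carbon to the amide-bearing carbon, and S9-C4 joins the sulfur to the methylene end. C6-C4 drops to a single bond. C1-N7 is drawn triple on the left and double on the right. N7 forms no new bond of its own and stays between C1 and S9. The product `NC(=O)[C@@H:6]1[CH2:4][S:9][N:7]=[C:1]1c1ccccc1` holds a five-membered ring. The phenyl ring stays on C1 and the amide group stays on C6, so these two groups stand on neighbouring ring atoms.

The bonds to read along the path are C1-C6 and S9-C4.

What follows is electronic energy at B3LYP-D3(BJ)/def2-SVP in the gas phase, with each barrier counted from the complex of the two partners, wherever nothing else is named. Bond orders are Wiberg bond orders in the IAO basis.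

Starting at the reactant end with the carbon pair C1 and C6 and the pair S9 and C4, once 2% of the stretch of the path in which the bonds change lies behind, the electronic energy at B3LYP-D3(BJ)/def2-SVP in the gas phase has come to 4.7 kcal/mol above the complex of the two partners; C1-C6 measures 2.74 Å (bond order 0.04), S9-C4 measures 2.97 Å (0.08).

Where on the path does the transition state lie? The transition state comes at 42% of the stretch of the path in which the bonds change.

How far have the forming bonds C1-C6 and S9-C4 come at that point? The two forming bonds have made 30% of their change in bond order at the transition state, on average: by that measure (under 40% early, over 60% late) it is early; where it lies on the way, in per cent of the stretch, is another measure.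

How high is the climb to it? The calculation gives a 10.8 kcal/mol barrier in electronic energy above the complex of the two partners at B3LYP-D3(BJ)/def2-SVP in the gas phase. Beside it stands a 13.1 kcal/mol barrier in electronic energy above the complex of the two partners at ωB97M-V/def2-TZVP//B3LYP-D3(BJ)/def2-SVP in the gas phase. In the transition state, the amide carbonyl group is s-trans to the reacting C6-C4 double bond. The path runs in one stage.

Beyond the transition state, the bonds to read are again C1-C6 and S9-C4 in the forming ring.

Once 97% of the stretch of the path in which the bonds change lies behind, the electronic energy at B3LYP-D3(BJ)/def2-SVP in the gas phase has come to 24.0 kcal/mol below the complex of the two partners; C1-C6 measures 1.62 Å (bond order 0.92), S9-C4 measures 2.07 Å (0.89). The point at 97% of that stretch is not the path's end: its energy stands 9.8 kcal/mol above the minimum at the product end of the path. For the step as a whole, the calculation finds a reaction energy of -33.8 kcal/mol in electronic energy between the minima at the two ends of the path at B3LYP-D3(BJ)/def2-SVP in the gas phase. With the geometries unchanged, a better level, ωB97M-V/def2-TZVP, gives this step a reaction energy of -42.9 kcal/mol.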